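Look at what sits on the reacting atoms in this step: `COC(=O)[C@@H:3]([CH3:2])[O:1][C:5](C(F)(F)F)=[O:9]>>COC(=O)[CH:3]=[CH2:2].FC(F)(F)[C:5](=[O:1])[OH:9]`. C3 carries one hydrogen, the methyl ester group, the methyl carbon C2 and the oxygen O1. O1 ties C3 to C5, the carbonyl carbon of a trifluoroacetate group, and the carbonyl oxygen on C5 is O9. H2 is one of the three hydrogens on C2. Now read across the arrow, and you can name the bonds that must change. H2-O9 forms, H2-C2 breaks and C3-O1 breaks. C2-C3 rises to a double bond, O1-C5 rises to a double bond and C5-O9 drops to a single bond. As drawn, from left to right, this step is an ester pyrolysis (syn elimination of an acid from a carboxylic or carbonic ester).

What would you guess from these structures? The forecaster reasoned that the trifluoromethyl group would make this leaving group a better one than acetate. It reasoned that the same group would make O9 a weaker base. The forecaster expected C3-O1 to change before H2-O9. It argued that the ester group on C3 would push the barrier above that of a simple alkyl ester. The forecaster expected the good leaving group to keep the barrier somewhat under that of an unactivated acetate. The forecaster concluded that the proton transfer would finish late and that the transition state would be late. It pictured one continuous motion over a single saddle, in one stage.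

Now walk along the path with the calculation. What follows is electronic energy at B3LYP-D3(BJ)/def2-SVP in the gas phase wherever nothing else is named, with each barrier counted from the minimum at the reactant end of the path. The bond orders are of Wiberg's kind, in the IAO basis.

Keep your eye on H2-O9, H2-C2 and C3-O1: at 6% of the stretch of the path in which the bonds change the electronic energy at B3LYP-D3(BJ)/def2-SVP in the gas phase is 20.2 kcal/mol above the minimum at the reactant end of the path, with H2-O9 at 1.92 Å (bond order 0.03), H2-C2 at 1.09 Å (0.91), C3-O1 at 1.59 Å (0.81). Now look again at C3-O1, and at H2 between its two partners: at 51% of that stretch the energy is 42.0 kcal/mol, with H2-O9 at 1.53 Å (bond order 0.17), H2-C2 at 1.15 Å (0.68), C3-O1 at 2.02 Å (0.45). At 51% of that stretch the path is not yet at its end: the energy there lies 32.3 kcal/mol above the minimum at the product end of the path. The calculation gives a reaction energy of 9.7 kcal/mol in electronic energy between the minima at the two ends of the path at B3LYP-D3(BJ)/def2-SVP in the gas phase.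

How high is the barrier? You get a 49.1 kcal/mol barrier in electronic energy above the minimum at the reactant end of the path at ωB97M-V/def2-TZVP//B3LYP-D3(BJ)/def2-SVP in the gas phase. Beside it stands a 44.1 kcal/mol barrier in electronic energy above the minimum at the reactant end of the path at B3LYP-D3(BJ)/def2-SVP in the gas phase. The blind forecast of 44.0 kcal/mol for the barrier in electronic energy above the minimum at the reactant end of the path at B3LYP-D3(BJ)/def2-SVP in the gas phase lies 0.1 kcal/mol under the calculated value and counts as a hit.

Where does the transition state lie? The transition state comes at 60% of the stretch of the path in which the bonds change. The blind forecast that the transition state would be late does not hold: judged by how far the bond changes have come at the transition state, 51% on average (under 40% early, over 60% late), the transition state is central; the per cent of the stretch says where it lies on the way, which is another measure.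

And do the bonds change together or one after the other? The blind forecast that C3-O1 would change before H2-O9 along the path has the numbers leaning its way: they put C3-O1 ahead, though not by enough on every measure for a firm call. For each bond on its own, C3-O1 is half changed at 51% of the stretch of the path in which the bonds change, H2-C2 is half changed at 61% of that stretch, and H2-O9 is half changed at 63% of that stretch.

One last question: how many stages does the path have? The blind forecast that the path would run in one stage holds: the path runs in one stage.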